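`C/[CH:3]=[C:9](\C)N[CH:7]=[O:6]`

The ring of four reacting atoms at the saddle point runs C3, C9, C7, O6 in this step: `C/[CH:3]=[C:9](\C)N[CH:7]=[O:6]>>C[CH:3]1[O:6][CH:7]2N[C:9]21C`. A carbon-carbon bond forms, a carbon-oxygen bond forms, a carbon-carbon double bond becomes a single bond and a carbon-oxygen double bond becomes a single bond: this step and the other members of its class, steps that start from one molecule, taken from a public data set and computed anew, share this pattern of bonds. Of a structure only the changing bonds, and which of them have an atom in common, decide on membership; 9 non-hydrogen atoms is the largest member's size.

The reactant is an open chain with two double bonds, joined through one nitrogen. C3 and C9 make up the carbon-carbon double bond; C7 and O6 make up the carbon-oxygen double bond of a formyl group. C3 bears a methyl group and a hydrogen. C9 bears another methyl group and the nitrogen, which carries a hydrogen of its own and links C9 to C7. C7 bears, beside O6, that nitrogen and a hydrogen, and O6 is terminal, with no other neighbour. In the step, C9-C7 forms and C3-O6 forms. C9-C3 drops to a single bond, and C7-O6 drops to a single bond. The product is one bicyclic molecule: a four-membered ring of C3, O6, C7 and C9 and a three-membered ring of C7, C9 and the nitrogen share the new C9-C7 bond. O6 now links C3 and C7, and C9 has four non-hydrogen neighbours.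

The two barriers told here count from the minimum at the reactant end of the path; in this class one molecule passes through the saddle point; all at B3LYP-D3(BJ)/def2-SVP in the gas phase, the geometries and harmonic frequencies too. A barrier with zero-point energy is the electronic barrier plus the change in the energy that vibrations retain at absolute zero. A correction of -2.2 kcal/mol leads from this step's barrier of 91.9 kcal/mol in electronic energy to 89.7 kcal/mol with zero-point energy. The class is counted over 107 steps: their median correction is -1.6 kcal/mol, and four in five of them fall between -2.5 kcal/mol and -1.0 kcal/mol; the step told here lies inside that range. To estimate a further step of this class, take 1.6 kcal/mol off its electronic barrier and expect to be within 0.9 kcal/mol, as for at least four in five counted steps. Checked on this step itself: 90.3 kcal/mol from the rule, 89.7 kcal/mol from the calculation, a distance of 0.6 kcal/mol, inside the margin.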